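At the reactant end of the path stands `N[C:4](=O)[N+:3]([O-:1])=[CH2:6]`, with every bond still as drawn. N3 carries a formal positive charge and three neighbours: the oxide oxygen O1, which carries the formal negative charge, the methylene carbon C6, to which it is doubly bonded, and the carbonyl carbon C4 of the carboxamide group. The product is `N[C:4](=O)[CH2:6][N:3]=[O:1]`. Here C4 is attached to C6, and N3 keeps only C6 and O1 as neighbours. The whole change is written as `N[C:4](=O)[N+:3]([O-:1])=[CH2:6]>>N[C:4](=O)[CH2:6][N:3]=[O:1]`.

Reading the two structures against each other gives the list of events. C4-N3 breaks. C6-C4 forms. C6-N3 drops to a single bond, and N3-O1 rises to a double bond. The carboxamide group thus moves from the nitrogen to the neighbouring carbon, and the three atoms C4, N3 and C6 make up the ring of the transition state.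

Several questions are left open by the drawings. Where on the path does the transition state lie? How far has each of the two bonds at C4 come when the saddle point is reached? Does the migration pass through one stage or through several? How high is the barrier?

Two conventions are needed for what comes next. For the bonds, charges are IAO charges and bond orders are Wiberg bond orders in the IAO basis. For the energies, the level is B3LYP-D3(BJ)/def2-SVP in the gas phase and the energies are given in electronic energy, unless something else is named; a barrier is counted from the minimum at the reactant end of the path.

The thing to look at in the middle region of the path is C4, which there has both N3 and C6 within reach. The calculation places one point there: 49% into the stretch of the path in which the bonds change, the electronic energy at B3LYP-D3(BJ)/def2-SVP in the gas phase stands at 49.0 kcal/mol above the minimum at the reactant end of the path; C6-C4 is 2.15 Å long (bond order 0.25), C4-N3 is 1.94 Å long (0.36). The saddle point is close by, as the calculation finds that the transition state lies at 55% of the stretch of the path in which the bonds change. On its character, judged by how far the bond changes have come, the transition state is central. For the two bonds at C4 the calculation gives that at the transition state, C6-C4 is less advanced than C4-N3. The midpoints of the two changes can be stated separately: C4-N3 reaches half of its change at 45% of the stretch of the path in which the bonds change, and C6-C4 reaches half of its change at 65% of that stretch. As to the number of stages, along the path the bonds change in one stage.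

The height of the saddle point comes out as a 50.1 kcal/mol barrier in electronic energy above the minimum at the reactant end of the path at B3LYP-D3(BJ)/def2-SVP in the gas phase. A single-point energy on the same geometries gives a 48.8 kcal/mol barrier in electronic energy above the minimum at the reactant end of the path at ωB97M-V/def2-TZVP//B3LYP-D3(BJ)/def2-SVP in the gas phase.

What remains is the product side, where the matter of interest is the contact between C4 and its new partner C6, and what is left of its link to N3. At the close of the bond changes the calculation gives this state of the molecule: 99% into the stretch of the path in which the bonds change, the electronic energy at B3LYP-D3(BJ)/def2-SVP in the gas phase stands at 19.8 kcal/mol above the minimum at the reactant end of the path; C6-C4 is 1.63 Å long (bond order 0.84), C4-N3 is 2.24 Å long (0.03).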